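`C/[C:9](N)=[N:6]\[CH:7]=[CH:8]\C`

Question: what does replacing the hydrogen on C7 by a methyl group do to the barrier of the four-membered ring closure of this azadiene?

The answer begins with the structures as drawn. The hydrogen member is `C/[C:9](N)=[N:6]\[CH:7]=[CH:8]\C` and gives `C[C:9]1(N)[N:6]=[CH:7][CH:8]1C`; the methyl member is `C/[C:9](N)=[N:6]\[C:7](C)=[CH:8]\C` and gives `C[C:9]1(N)[N:6]=[C:7](C)[CH:8]1C`. In both reactants C9 carries a methyl group and an amino group and is doubly bonded to N6. N6 is singly bonded to C7, and C7 is doubly bonded to C8, which carries a methyl group and a hydrogen. Between reactant and product C9-C8 forms. C7-C8 drops to a single bond, C7-N6 rises to a double bond, and C9-N6 drops to a single bond. The reacting atoms make a ring of four atoms at the transition state. The varied group sits on C7. This atom is bonded to C8 and to N6, it takes part in two of the bonds that change their order, and it has no share in the new bond between C9 and C8.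

From the structures alone, the forecaster reasoned that a group on an inner atom of the chain would change the barrier only slightly, because it neither supplies the forming bond nor sits on a terminal atom. It reasoned that the methyl group would lend some stabilisation to the developing imine at C7, as alkyl groups should do for a substituted double bond. The forecaster thought that the same methyl group would raise the reactant somewhat in the arrangement needed for closure, and that this would reduce the climb. The forecaster judged that both effects would point the same way. It therefore expected the methyl member to have the lower barrier, with a small gap between the two.

The convention comes next: unless something else is named, an energy here is an electronic energy at B3LYP-D3/TZVP in the gas phase, and a barrier is counted from the reactant as the data set optimised it on its own. The energies are the RGD1 data set's own, at B3LYP-D3/TZVP; the set assigned each saddle point to its reaction with a trained classifier and reports no path followed from any of them at a DFT level; bond orders and charges are ours, at B3LYP-D3(BJ)/def2-SVP on the data set's geometries. On which member has which barrier, the blind forecast that the methyl member would have the lower barrier holds: the barrier in electronic energy at B3LYP-D3/TZVP in the gas phase (above the reactant as the data set optimised it on its own) for the methyl member, 36.7 kcal/mol, is lower than that for the hydrogen member, 42.3 kcal/mol. In the calculation, the barrier in electronic energy at B3LYP-D3/TZVP in the gas phase (above the reactant as the data set optimised it on its own) of the methyl member lies 5.6 kcal/mol below that of the hydrogen member. For the size of that difference, the blind forecast of 1.5 kcal/mol for the gap by which the methyl member would lie below the other, both barriers taken in electronic energy at B3LYP-D3/TZVP in the gas phase (above the reactant as the data set optimised it on its own), came out 4.1 kcal/mol too small.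

Now the two transition states side by side. For the terms used, by bond order is meant the Wiberg bond order in the IAO basis, by charge the IAO charge, at B3LYP-D3(BJ)/def2-SVP on the data set's geometries. On the two atoms that make the new bond, the two members are about the same in the charge on C8 and the charge on C9, all at the transition state. As to position, the transition state is central in both members. Finally the product side: the reaction energy in electronic energy at B3LYP-D3/TZVP in the gas phase (between the molecules of the two sides, each as the data set optimised it on its own) for the methyl member, 13.6 kcal/mol, is lower than that for the hydrogen member, 20.9 kcal/mol.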